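`[Pd+:3](<-[P:1](C)(C)C)(<-[OH:4][B-:2](O)([c:6]1cccs1)O)[c:5]1n(-c2c(C)cc(C)cc2C)c2nc(C(F)(F)F)c(n2c1)CN1CCCCC1`

Two aryl groups to track: a thiophene ring bound through C6 to B2, and a fused pair of five-membered rings bound through C5 to Pd3. Here is the step: `[Pd+:3](<-[P:1](C)(C)C)(<-[OH:4][B-:2](O)([c:6]1cccs1)O)[c:5]1n(-c2c(C)cc(C)cc2C)c2nc(C(F)(F)F)c(n2c1)CN1CCCCC1>>[Pd:3]([c:6]1sccc1)(<-[P:1](C)(C)C)(<-[OH:4][B:2](O)O)[c:5]1cn2c(nc(c2CN2CCCCC2)C(F)(F)F)n1-c1c(C)cc(cc1C)C`.

Palladium also holds P1 and O4. P1 belongs to trimethylphosphine. O4 is a hydroxy oxygen sitting between Pd3 and B2, and B2 carries two further hydroxy groups, which gives a four-coordinate boronate with a negative charge. On the palladium-bound ring system, the nitrogen next to C5 bears a mesityl group, and the far ring carries a trifluoromethyl group and a piperidinylmethyl group. None of these take part in the bond change. The group on the move is the thiophene ring. The change drawn is a transmetalation from boron to palladium. The bond Pd3-C6 is completed, and C6-B2 is lost. The neural network potential OrbMol v2 produced structures and energies.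

The drawing leaves a few things open, so here are my questions. Where does the thiophene carbon sit before the transfer begins? C6 already touches Pd3 at the start, though the drawing shows no bond between the two. How do the four groups line up around the metal? Around Pd3, C6 faces P1 and O4 faces C5 at the transition state. At the saddle point the angle C5-Pd3-O4 comes to 172°; it is 175° in the first minimum and 179° in the second minimum. How far along is the transfer at the transition state? Pd3-C6 stands at 2.11 Å at the saddle, against 2.37 Å in the first minimum and 2.03 Å in the second minimum. C6-B2 runs from 1.65 Å in the first minimum to 2.00 Å in the transition state. What becomes of the boron centre as it gives up the ring? The total of the angles between the oxygens at B2 goes from 329° in the first minimum to 343° at the transition state and to 360° in the second minimum. And what about the other bonds to palladium? At the saddle point Pd3-C5 comes to 1.98 Å; it is 1.98 Å in the first minimum and 1.97 Å in the second minimum. Pd3-P1 goes from 2.25 Å in the first minimum to 2.31 Å at the saddle point and to 2.36 Å in the second minimum. Pd3-O4 is 2.12 Å in the first minimum and 2.14 Å at the saddle point. The potential was fitted to ωB97M-V in def2-TZVPD.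

Now for the energies. The zero is the starting form, with gas-phase electronic energy, if nothing else is said. The step asks for a climb of 7.2 kcal/mol in electronic energy to the saddle point. The barrier is that of one starting conformer. With thermal terms added, the barrier reads 6.1 kcal/mol as the free energy of activation at 298 K (low modes after Grimme). Counted from the start, the final form is 9.2 kcal/mol lower in electronic energy. The free energy of the step at 298 K comes to -10.2 kcal/mol. That leaves 16.4 kcal/mol in electronic energy for the reverse step. The earlier and later steps of the cycle were left out.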